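What catches the forecaster's eye is the pair of molecules on the left of this scheme, and we copy it onto the board: `CC[CH:7]=[N+:8]=[N-:2].c1cc(C[C:5]#[CH:9])co1>>CC[C@@H:7]1[N:8]=[N:2][CH:9]=[C:5]1Cc1ccoc1`.

As drawn, from left to right, this step is a 1,3-dipolar cycloaddition of a diazo compound to an alkyne.

Partner A is `CC[CH:7]=[N+:8]=[N-:2]`, which bears N2, C7 and N8, and partner B is `[CH:9]#[C:5]Cc1ccoc1`, which bears C5 and C9.

The forecaster pictured a three-atom dipole running from C7 through N8 to N2, and a two-carbon unit in C5 and C9. We read the rest off the drawing. Two bonds form, C7-C5 and N2-C9, and a five-membered ring closes. C7 carries the ethyl group. C5 carries the methylene group that leads to the furan ring, and C9 is the bare terminal carbon.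

Now we follow the reasoning from those structures. The forecaster reasoned that C7 was the nucleophilic end of the dipole, with its electron density raised by the ethyl group. It reasoned that N2 was the electrophilic end. It argued that C7 should engage the internal carbon C5, where the alkyne's larger coefficient should lie. The weaker contact should then go to the bare carbon C9, by the forecaster's argument. It expected a definite length for each contact, with the carbon-carbon contact noticeably shorter than the nitrogen-carbon contact.

For the height of the climb, the forecaster judged the alkyne unactivated, with only a weakly donating alkyl group on it. It judged the diazo compound only modestly nucleophilic. The forecaster expected those two features to set the electronic part of the barrier. It expected the organizing of the two partners to add an entropic penalty, partly paid already in the complex. The forecaster reasoned its way to one figure for the free-energy barrier above the complex. We keep that figure off the board until the energies come up.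

For the look of the saddle point, the forecaster thought the step strongly exergonic, with two new bonds paid for by one pi bond of the alkyne and the cumulated system of the dipole. It concluded that the transition state should be reached early on the path.

Let us take these questions in turn on the other side of the board: the geometry, then how far the bonds have come, then the energy.

The path runs in one stage, and the saddle point carries a single imaginary frequency of 456i cm-1. We ask how that motion is shared between the two contacts. C7-C5 makes up 62% of the stretching of the two forming bonds in the imaginary mode, and N2-C9 makes up 38% of the stretching of the two forming bonds in the imaginary mode.

Next we put a ruler on the optimised structure, which has C7-C5 at 2.27 Å at the transition state. On this contact, the forecast of 2.25 Å for C7-C5 proved 0.02 Å too short, which counts as a hit. The nitrogen-carbon bond stands at N2-C9 at 2.32 Å, and the forecast of 2.55 Å for N2-C9 proved 0.23 Å too long. For scale, we set beside these C7-C5 at 1.50 Å at the product end of the path and N2-C9 at 1.43 Å.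

Lengths are one way of asking how far a bond has come, and bond orders are another; the charges are IAO charges and the bond orders are of Wiberg's kind, in the IAO basis, at B3LYP-D3(BJ)/def2-SVP. The bond order of C7-C5 at the transition state, 0.29, and that of N2-C9, 0.26, are about the same. The bonds already present in the partners stand at C7-N8 with a bond order of 1.31 at the transition state, C5-C9 with a bond order of 2.57 and N8-N2 with a bond order of 2.28. Turning to the progress of the new bonds, C7-C5 has covered 29% of the way to its product bond order, and N2-C9 has covered 23% of the way to its product bond order. The two forming bonds have made 26% of their change in bond order on average. For the look of the saddle point as a whole, the blind forecast that the transition state would be early holds: this is an early transition state.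

That leaves the energy, and we fix our conventions on the board: unless the sentence names something else, read every energy as free energy (harmonic, 1 atm) at ωB97M-V/def2-TZVP on geometries from B3LYP-D3(BJ)/def2-SVP in the gas phase and every barrier as measured from the complex of the two partners. Deforming the two partners costs energy, and the electronic distortion energy of partner B at B3LYP-D3(BJ)/def2-SVP in the gas phase, 10.1 kcal/mol, is smaller than that of partner A, 15.8 kcal/mol. Against that cost stands an electronic interaction energy of -16.7 kcal/mol between the two distorted partners at the transition state at B3LYP-D3(BJ)/def2-SVP in the gas phase. The 15.8 kcal/mol of electronic energy to distort partner A, the 10.1 kcal/mol of electronic energy to distort partner B and the electronic interaction energy of -16.7 kcal/mol between them add up to the barrier of 9.2 kcal/mol in electronic energy above the separated molecules at B3LYP-D3(BJ)/def2-SVP in the gas phase.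

Over the whole step, the calculation has a -47.3 kcal/mol reaction energy at ωB97M-V/def2-TZVP//B3LYP-D3(BJ)/def2-SVP in the gas phase, in free energy (harmonic, 1 atm), between the minima at the two ends of the path.

The climb itself comes out as a 21.5 kcal/mol barrier at ωB97M-V/def2-TZVP//B3LYP-D3(BJ)/def2-SVP in the gas phase, in free energy (harmonic, 1 atm), above the complex of the two partners, and the blind forecast of 21.0 kcal/mol for the barrier in free energy (harmonic, 1 atm) above the complex of the two partners at ωB97M-V/def2-TZVP//B3LYP-D3(BJ)/def2-SVP in the gas phase proved 0.5 kcal/mol too low, which counts as a hit.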